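Student: Which bonds change when this chlorinated cation closes to a ring, and what does each reacting atom bear afterwards?

Tutor: Read the groups off the drawing: `CO[C:9]([C+:8](Cl)[CH:3]=[CH2:1])=[CH2:7]>>CO[C:9]1=[C:8](Cl)[CH+:3][CH2:1][CH2:7]1`. A chlorine sits on C8, the carbon with the formal positive charge, and a methoxy group sits on its neighbour C9, joined through oxygen. As drawn, from left to right, this step is a 4 pi electrocyclic ring closure of a pentadienyl cation.

Follow the reactant along its chain of five carbons: C1, C3, C8, C9, C7. C1 is a methylene end, joined by a double bond to C3, which bears one hydrogen. C3 is joined by a single bond to C8, and C8 to C9 in the same way. C9 is joined by a double bond to C7, the other methylene end. The two ends, C1 and C7, carry hydrogens alone, and the chlorine and the methoxy group stand on the neighbouring carbons C8 and C9.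

The two ends are the atoms that meet: C1-C7 forms. C1-C3 drops to a single bond. C9-C7 drops to a single bond. No bond breaks, every link of the reactant remains, and the chlorine and the methoxy group stay on their carbons. The whole species carries one positive charge on both sides.

The product holds a five-membered ring of carbon atoms. In it a double bond joins the carbon with the methoxy group to the carbon with the chlorine, C1 and C7 are adjacent methylene groups, and the formal positive charge stands on C3, which keeps its one hydrogen.

Counted from the reactant at its lowest located minimum: electronic energies, gas phase, geometries from B3LYP-D3(BJ)/def2-SVP throughout. Between B3LYP-D3(BJ)/def2-SVP and B3LYP-D3(BJ)/def2-TZVP this step's barrier moves by -1.7 kcal/mol: from 8.9 kcal/mol to 7.2 kcal/mol. Among the 188 steps of its class computed alike the median move is 0.0 kcal/mol; between -0.8 kcal/mol and +0.4 kcal/mol lie eight of ten: this step lies under the lower end of that span. Between B3LYP-D3(BJ)/def2-SVP and B3LYP-D3(BJ)/def2-TZVP the class's median move is small, 0.0 kcal/mol: on a next step of this class computed alike it is the allowance that counts: 0.8 kcal/mol around the barrier at B3LYP-D3(BJ)/def2-SVP with the median added, as in eight of ten or more of these steps. On this step itself 8.9 kcal/mol with the median added gives 8.9 kcal/mol, 1.7 kcal/mol from the 7.2 kcal/mol at B3LYP-D3(BJ)/def2-TZVP: outside that allowance; taken as it is, the barrier at B3LYP-D3(BJ)/def2-SVP misses that at B3LYP-D3(BJ)/def2-TZVP by 1.7 kcal/mol; this step is one of the 188 steps counted.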